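Start with what stands on the reacting atoms. The dipole `[CH:6]#[N+:2][NH-:3]` has a hydrogen on its carbon end, C6, and a hydrogen on its nitrogen end, N3, with N2 between them. The alkene `[CH2:9]=[C:4](C)C1CC1` carries a methyl group and a cyclopropyl group on C4, while C9 is a bare methylene. What has to be known next is which end of the dipole meets which end of the alkene.

Two pairings are possible. On the substituted carbon at carbon path, `[CH:6]#[N+:2][NH-:3].C[C:4](C1CC1)=[CH2:9]>>C[C@:4]1(C2CC2)[CH:6]=[N:2][NH:3][CH2:9]1`, C6-C4 and N3-C9 form. On the substituted carbon at nitrogen path, `[CH:6]#[N+:2][NH-:3].C[C:4](C1CC1)=[CH2:9]>>C[C@@:4]1(C2CC2)[NH:3][N:2]=[CH:6][CH2:9]1`, C6-C9 and N3-C4 form. Does the kind of bond differ? It does not: each path makes one new carbon-carbon bond and one new carbon-nitrogen bond, and in each the alkene bond C4-C9 drops to a single bond and the dipole's triple bond C6-N2 drops to a double bond. Only the partners differ. In `C[C@:4]1(C2CC2)[CH:6]=[N:2][NH:3][CH2:9]1` C4 is bonded to four carbon atoms, and in `C[C@:4]1(C2CC2)[CH2:9][CH:6]=[N:2][NH:3]1` to three carbon atoms and to N3. The drawn structures give two candidates and no energies.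

What could be said ahead of any calculation? The forecaster reasoned that a nitrogen bearing one hydrogen would reach C4 more readily than a carbon would. The forecaster argued that the dipole would keep its larger frontier lobe on C6. The forecaster reasoned that the methyl and cyclopropyl groups would push the occupied orbital of the alkene toward C9. It reasoned that the best overlap would pair C6 with C9 and N3 with C4. The forecaster judged that these two effects would push the same way. The forecaster thought that neither effect would be large for so plain a dipole and alkene. The forecaster expected that the substituted carbon at nitrogen path would have the lower barrier, and it guessed a size for the gap between the two.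

Energies are given in electronic energy at ωB97M-V/def2-TZVP//B3LYP-D3(BJ)/def2-SVP in the gas phase, unless something else is named, and a barrier is counted from the separated molecules. The blind forecast that the substituted carbon at nitrogen path would have the lower barrier holds: the barrier in electronic energy above the separated molecules at ωB97M-V/def2-TZVP//B3LYP-D3(BJ)/def2-SVP in the gas phase on the substituted carbon at nitrogen path, 8.7 kcal/mol, is lower than that on the substituted carbon at carbon path, 11.0 kcal/mol. The size of the separation: the blind forecast of 3.0 kcal/mol for the gap by which the substituted carbon at nitrogen path would lie below the other, both barriers taken in electronic energy above the separated molecules at ωB97M-V/def2-TZVP//B3LYP-D3(BJ)/def2-SVP in the gas phase, came out 0.7 kcal/mol too large, which counts as a hit.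

A sceptic still wants the gap itself, stated plainly. The barrier in electronic energy above the separated molecules at ωB97M-V/def2-TZVP//B3LYP-D3(BJ)/def2-SVP in the gas phase of the substituted carbon at carbon path lies 2.3 kcal/mol above that of the substituted carbon at nitrogen path. The substituted carbon at nitrogen path is favoured over the substituted carbon at carbon path, of the paths computed.

What do the two saddle points look like, bond by bond? At each, the reacting atoms form a ring of five atoms. Charges are IAO charges and bond orders are Wiberg bond orders in the IAO basis, at B3LYP-D3(BJ)/def2-SVP. The lengths of the two new bonds are what must be checked on each path. Where C6 meets C4, the optimised structure has C6-C4 at 2.28 Å and N3-C9 at 2.40 Å at the transition state of the substituted carbon at carbon path. Where C6 meets C9, the optimised structure has C6-C9 at 2.27 Å and N3-C4 at 2.52 Å at the transition state of the substituted carbon at nitrogen path. How far along the path do these structures stand? The transition state is early in both paths.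

Next, the charges, beginning on the dipole. At its carbon end, the charge on C6 at the transition state of the substituted carbon at nitrogen path, -0.14 e, and that at the transition state of the substituted carbon at carbon path, -0.14 e, are about the same. At its nitrogen end, the charge on N3 at the transition state of the substituted carbon at nitrogen path, -0.39 e, is more negative than that at the transition state of the substituted carbon at carbon path, -0.35 e. And on the alkene carbons? One saddle point carries a charge of 0.02 e on C4 at the transition state of the substituted carbon at carbon path and a charge of -0.30 e on C9. The other carries a charge of 0.05 e on C4 at the transition state of the substituted carbon at nitrogen path and a charge of -0.32 e on C9.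

What of the two products themselves? The reaction energy in electronic energy between the separate, relaxed molecules of the two sides at ωB97M-V/def2-TZVP//B3LYP-D3(BJ)/def2-SVP in the gas phase on the substituted carbon at nitrogen path, -69.4 kcal/mol, is lower than that on the substituted carbon at carbon path, -65.8 kcal/mol.

One last check uses the method of the geometries themselves. The barrier in electronic energy above the separated molecules at B3LYP-D3(BJ)/def2-SVP in the gas phase on the substituted carbon at nitrogen path, 4.9 kcal/mol, is lower than that on the substituted carbon at carbon path, 7.6 kcal/mol.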